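`C[C@@]1(S(C)(=O)=O)C[C@@H:4]2[N:8]=[N:7][C@@:5]1(C)[N:3]=[N:6]2`

The bonds at stake are C5-N3, N6-C4, C5-N7, N3-N6, C4-N8 and N8-N7, and the labelled drawing carries all six: `C[C@@]1(S(C)(=O)=O)C[C@@H:4]2[N:8]=[N:7][C@@:5]1(C)[N:3]=[N:6]2>>C[C@@]1(S(C)(=O)=O)C[CH:4]=[N:8][N:7]=[C:5]1C.[N:6]#[N:3]`. As drawn, from left to right, this step is a retro-Diels-Alder loss of dinitrogen from the bicyclic adduct of an azine and an alkene.

The starting molecule is a bicycle of eight ring atoms with two bridgehead carbons, C4 and C5. Three bridges of two atoms each run between them, and any two bridges with the bridgeheads make a six-membered ring. One bridge is N8 and N7, joined by a double bond, with N8 on C4 and N7 on C5. The second is N3 and N6, also joined by a double bond, with N3 on C5 and N6 on C4. The third is all carbon: a methylene group on C4 and a quaternary carbon on C5. That quaternary carbon carries a methyl group and a methylsulfonyl group.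

The two bridgeheads differ as drawn. C4 bears one hydrogen and has the methylene group as its carbon neighbour. C5 bears a methyl group, has no hydrogen, and has the quaternary carbon as its neighbour.

C5-N3 breaks and N6-C4 breaks. These two bonds are all that tie the N3 and N6 bridge to the rest of the molecule, and N3-N6 rises to a triple bond, which makes that bridge a molecule of dinitrogen. No link forms between atoms that were apart in the starting molecule. The remaining changes are changes of bond order along the N8 and N7 bridge: C5-N7 rises to a double bond, C4-N8 rises to a double bond, and N8-N7 drops to a single bond. The sulfonyl group, the methyl groups and the methylene group have no bond on this list.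

The organic product is a single six-membered ring with two new carbon-nitrogen double bonds, one on each side of a nitrogen-nitrogen single bond. C4 now bears its hydrogen and the double bond to N8, and C5 its methyl group and the double bond to N7.

Both barriers count from the reactant at its lowest located minimum, at B3LYP-D3(BJ)/def2-SVP, with geometries and harmonic frequencies of that level, as an ideal gas at 298.15 K and 1 atm; in this class one molecule passes through the saddle point. A Gibbs free energy of activation adds to the electronic barrier the changes in zero-point energy, thermal enthalpy and, times minus the temperature, entropy. 7.3 kcal/mol in electronic energy, 5.3 kcal/mol in free energy: a correction of -2.0 kcal/mol. One molecule keeps its translation and nearly all its rotation: the entropy term alone comes to -0.4 kcal/mol. In the 214 reactions counted for this class the median correction is -2.2 kcal/mol, four in five from -2.4 kcal/mol to -1.9 kcal/mol; here it lies inside that range. Among these reactions a correction of -2.2 kcal/mol brought the electronic barrier to the one in free energy, within a margin of 0.3 kcal/mol, in at least four cases in five. 7.3 kcal/mol less 2.2 kcal/mol leaves 5.1 kcal/mol; computed: 5.3 kcal/mol; the gap, 0.2 kcal/mol, lies inside the margin.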